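How far along its path does the saddle point of this step lie, and where does that put it among steps of its kind?

Start with the groups at the reacting atoms, as they are drawn in `CCC[C:7]#[N+:9][S-:8].CC(C)(C)[C:6]#[CH:1]>>CCC[c:7]1[n:9][s:8][cH:1][c:6]1C(C)(C)C`. Two molecules stand on the left. In the one that holds sulfur, C7 carries a straight propyl chain, and that chain is the sole substituent of the molecule. C7 is triply bonded to N9, and N9 is bonded to S8, which ends the chain of atoms. N9 bears a formal positive charge and S8 a formal negative charge, and neither of these two atoms carries a group of its own. In the other molecule, C6 and C1 are joined by a triple bond. C6 carries a tert-butyl group, a carbon with three methyl groups on it, and C1 carries one hydrogen atom. One end of this triple bond is therefore substituted and the other end is not.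

The step drawn here, read from left to right, is a 1,3-dipolar cycloaddition of a nitrile sulfide to an alkyne.

Now read the labels across the arrow. Of the five labelled atoms, C7, N9 and S8 come from the molecule with the propyl chain, while C6 and C1 come from the molecule with the tert-butyl group. Two bonds form, C7-C6 and S8-C1, and each joins an end of one molecule to an end of the other. C7 and C6, the two carbons that bear groups, become bonded neighbours. S8 becomes bonded to C1, the carbon with the hydrogen. No bond breaks in this step. C7-N9 is a triple bond on the left and a ring bond on the right, and C6-C1 is drawn the same way.

The product on the right is a five-membered ring of three carbons, one nitrogen and one sulfur, an isothiazole. Walk round it from the carbon with the propyl chain and you pass C7, N9, S8, C1 and C6, then return to C7. The propyl chain stays on C7, the tert-butyl group stays on C6, and C1 keeps its hydrogen. N9 and S8 carry no group in the ring, as they carried none on the left.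

At B3LYP-D3(BJ)/def2-SVP in the gas phase: electronic energies, counted from the complex of the two partners; a bond's progress is the share made of its change in Wiberg bond order between the path's two ends.

19.2 kcal/mol is the barrier, -68.7 kcal/mol the reaction energy.

The saddle point in numbers: C7-C6 2.44 Å (bond order 0.23) and S8-C1 2.63 Å (bond order 0.26).

There the two forming bonds have come 20% of their way on the mean; in its class, 205 steps computed alike, the median is 18% and eight of ten lie between 16% and 20%: this step lies at the upper edge of that span, within a point of its end.

Up to a reaction energy of -75.4 kcal/mol, their median, these steps make up the more downhill half, with saddle points at a median of 17%; the other half at 19%: in this class the bonds have come less far at the saddle points of the more downhill steps; this step is of the less downhill half.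

From class to class: of the 87 classes computed alike, the third whose median reaction energies are the most downhill (-107.9 kcal/mol to -31.5 kcal/mol) has its classes' saddle points at a median of 27%, the middle third 39%, the third at the uphill end (-9.5 kcal/mol to +39.7 kcal/mol) 51%; this step's class, at -75.4 kcal/mol, is of the first third; for related steps textbooks know this direction, the more downhill the earlier the saddle point, as the Hammond postulate.

Eight of ten or more of the steps of this step's class keep within 2 points of its median; allow for as much on a next step of the class; less far the more downhill that next step is.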